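A: The drawing: `CC[N:1]([CH:9]=[O:7])[Si:8](C)(C)C>>CC/[N:1]=[CH:9]/[O:7][Si:8](C)(C)C`. The forecaster's first thought was that silicon would bridge nitrogen and oxygen in a cyclic arrangement.

B: Name the step before we go on.

A: The step drawn here, read from left to right, is a 1,3-shift of a silyl group from nitrogen to oxygen.

B: What can be read off the two drawings alone?

A: On the left, N1 carries the ethyl group, C9 and Si8, and C9 is double-bonded to O7. On the right, Si8 is bonded to O7, and N1 is double-bonded to C9. Si8-O7 forms and Si8-N1 breaks. N1-C9 rises to a double bond and C9-O7 drops to a single bond.

B: What would such a step cost?

A: The forecaster reasoned that silicon would tolerate bonding to both atoms at once. Closing the cyclic arrangement and disturbing the amide unit were expected to be the main costs. The forecaster judged that those two costs would set the barrier.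

B: And the two silicon contacts at the top of the climb?

A: Both should be stretched past normal single bonds. The silicon-nitrogen contact should be a little longer than the silicon-oxygen one, because oxygen was thought to bind silicon more tightly.

B: What of the overall look of the transition state?

A: The two sides were expected to be nearly balanced in energy, so the forecaster concluded that the transition state would be central.

B: Now to the calculation, with the energies at the start. On what footing do they stand?

A: Unless something else is named, an energy here is a free energy (low modes after Grimme, 1 atm) at ωB97M-V/def2-TZVP on geometries from B3LYP-D3(BJ)/def2-SVP in the gas phase, and a barrier is counted from the reactant at its lowest located minimum.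

B: How high is the climb?

A: The calculation arrives at a 19.1 kcal/mol barrier in free energy (low modes after Grimme, 1 atm) above the reactant at its lowest located minimum at ωB97M-V/def2-TZVP//B3LYP-D3(BJ)/def2-SVP in the gas phase. The blind forecast of 24.0 kcal/mol for the barrier in free energy (low modes after Grimme, 1 atm) above the reactant at its lowest located minimum at ωB97M-V/def2-TZVP//B3LYP-D3(BJ)/def2-SVP in the gas phase lies 4.9 kcal/mol over the calculated value.

B: And the two ends of the step?

A: The step comes with a 1.1 kcal/mol reaction energy in free energy (low modes after Grimme, 1 atm) between the separate, relaxed molecules of the two sides at ωB97M-V/def2-TZVP//B3LYP-D3(BJ)/def2-SVP in the gas phase.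

B: Turn to the geometry. Take the bond that breaks.

A: For that bond the path offers Si8-N1 measuring 1.81 Å at the reactant end of the path and Si8-N1 measuring 2.09 Å at the transition state. The forecast of 2.10 Å for Si8-N1 is 0.01 Å longer than the calculated value and counts as a hit.

B: And the new bond?

A: It comes with Si8-O7 measuring 1.73 Å at the product end of the path and Si8-O7 measuring 1.99 Å at the transition state. The forecast of 2.00 Å for Si8-O7 is 0.01 Å longer than the calculated value and counts as a hit.

B: What do the atoms and bonds look like electronically along the way?

A: By bond order is meant the Wiberg bond order in the IAO basis, by charge the IAO charge, at B3LYP-D3(BJ)/def2-SVP. Si8 shows a charge of 1.19 e on Si8 at the reactant end of the path and a charge of 1.21 e on Si8 at the transition state. N1 shows a charge of -0.43 e on N1 at the reactant end of the path and a charge of -0.35 e on N1 at the transition state. O7 shows a charge of -0.48 e on O7 at the reactant end of the path and a charge of -0.52 e on O7 at the transition state.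

B: How far have the bonds come?

A: The two contacts at silicon carry an Si8-O7 bond order of 0.41 and an Si8-N1 bond order of 0.43. The two bonds at C9 carry an N1-C9 bond order of 1.58 and a C9-O7 bond order of 1.34. Si8-O7 has made 57% of its change in bond order, and Si8-N1 has made 45% of its change in bond order. On average the two forming and breaking bonds stand at 51% of their change in bond order, with a synchronicity of 0.88 at the transition state.

B: Where on the path does that place the saddle point?

A: The blind forecast that the transition state would be central holds: the transition state is central.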